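Let us begin with what the forecaster could see: the two structures, the bonds that change, the level and the medium. What it could not see is any number from the calculation, so it had no energy, no length and no charge to lean on. We put the step on the board as drawn: `CC/[CH:6]=[N+:5](/C)[CH2-:2].C/[CH:9]=[CH:8]/CC#N>>CC[C@@H:6]1[N:5](C)[CH2:2][C@H:8](CC#N)[C@H:9]1C`. The step drawn here, read from left to right, is a 1,3-dipolar cycloaddition of an azomethine ylide to an alkene. Partner A is `[CH2-:2]/[N+:5](C)=[CH:6]\CC`, which bears C2, N5 and C6, and partner B is `C/[CH:9]=[CH:8]/CC#N`, which bears C8 and C9.

Let us walk along the drawn atoms. In partner A, N5 carries a methyl group, C2 is a bare methylene end and C6 carries an ethyl group. In partner B, C8 carries the cyanomethyl chain and C9 carries a methyl group. C2-C8 and C6-C9 form, and a ring of five atoms closes.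

From these structures the forecaster started with the dipole. The forecaster reasoned that a ylide with only these plain groups would be high-lying and strongly nucleophilic. The forecaster judged the alkene to be essentially unactivated, with the cyano group one methylene away from C8. It expected the dipole's reactivity to carry the step over its barrier even with so plain an alkene.

The forecaster then turned to the two new bonds and argued that they would be unequal. It reasoned that C2 would be the more electron-rich ylide end. It expected C8 to be slightly more electrophilic because of the neighbouring cyanomethyl chain, but this premise is probably mistaken, since such a withdrawing group tends to make the far carbon, C9, the more electrophilic one. The forecaster concluded that C2-C8 would be the more advanced bond. C6-C9 should be noticeably longer, with ethyl on C6 and methyl on C9.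

Last came the position of the transition state. The forecaster reasoned that two new sigma bonds, at the cost of one pi bond and the charge-separated ylide, would make the step strongly exothermic. It concluded that the transition state would come early.

Now we turn to the calculation, and to the height of the climb. Energies are given in electronic energy at ωB97M-V/def2-TZVP//B3LYP-D3(BJ)/def2-SVP in the gas phase and a barrier is counted from the complex of the two partners, unless something else is named. For this step we have a 7.3 kcal/mol barrier at ωB97M-V/def2-TZVP//B3LYP-D3(BJ)/def2-SVP in the gas phase, in electronic energy, above the complex of the two partners. The blind forecast of 14.0 kcal/mol for the barrier in electronic energy above the complex of the two partners at ωB97M-V/def2-TZVP//B3LYP-D3(BJ)/def2-SVP in the gas phase was 6.7 kcal/mol too high. Next on the board comes a -65.0 kcal/mol reaction energy at ωB97M-V/def2-TZVP//B3LYP-D3(BJ)/def2-SVP in the gas phase, in electronic energy, between the minima at the two ends of the path.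

What do the partners pay to reach the saddle point? The electronic distortion energy of partner A at B3LYP-D3(BJ)/def2-SVP in the gas phase, 8.3 kcal/mol, and that of partner B, 7.7 kcal/mol, are about the same. Set against those two costs we have an electronic interaction energy of -17.8 kcal/mol between the two distorted partners at the transition state at B3LYP-D3(BJ)/def2-SVP in the gas phase.

Now for the geometry, one new bond at a time. The optimised structure has C6-C9 at 2.47 Å at the transition state. The forecast of 2.45 Å for C6-C9 was 0.02 Å too short, which counts as a hit. On the other new bond, the same structure has C2-C8 at 2.50 Å. The forecast of 2.20 Å for C2-C8 was 0.30 Å too short. For scale, we write beside them C6-C9 at 1.55 Å at the product end of the path and C2-C8 at 1.53 Å.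

How far have the bonds come at the saddle point? The charges are IAO charges and the bond orders are of Wiberg's kind, in the IAO basis, at B3LYP-D3(BJ)/def2-SVP. On that scale the computed structure has C6-C9 with a bond order of 0.24 at the transition state and C2-C8 with a bond order of 0.25. Within the old framework we find C6-N5 with a bond order of 1.32, C2-N5 with a bond order of 1.32 and C9-C8 with a bond order of 1.64. At the transition state, C2-C8 and C6-C9 are about equally far along. On average the two forming bonds stand at 24% of their change in bond order at the transition state. The blind forecast that the transition state would be early holds: the transition state is early.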